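The bonds to be made and broken stand in the labels of `CC(C)(C)[C:5](C(=[OH+])/[CH:7]=[CH:2]/F)=[CH2:4]>>CC(C)(C)[C+:5]1C(O)=[CH:7][C@@H:2](F)[CH2:4]1`. The step drawn here, read from left to right, is a Nazarov cyclisation. One bond has to be made: C4-C2, between two carbons that are not joined in the reactant. Nothing is cleaved outright, yet two carbon-carbon double bonds have to go: C4-C5 drops to a single bond, and C7-C2 drops to a single bond. The reactant is a protonated divinyl ketone, an open chain of five carbons counted from C4 to C2, with the carbonyl carbon in the middle. That carbonyl carbon carries an oxygen drawn with one hydrogen and the positive charge, and it is bonded to C5 on one side and C7 on the other. C5 bears the tert-butyl group and is doubly bonded to C4, a bare methylene end with two hydrogens. C7 bears one hydrogen and is doubly bonded to C2, which holds one hydrogen and the fluorine. That double bond is drawn trans, with the fluorine opposite the carbonyl carbon. So the two chain ends, C4 and C2, are the atoms that have to meet. The product is a five-membered carbocycle closed by the new bond. In it C2 is a stereocentre holding fluorine and hydrogen, C4 is a ring methylene, C5 bears the tert-butyl group and the formal positive charge, and the oxygen, now a neutral hydroxyl group, stays on a carbon doubly bonded to C7. Geometries from B3LYP-D3(BJ)/def2-SVP; on them electronic energies in the gas phase, barriers from the reactant at its lowest located minimum. This step's barrier is 15.3 kcal/mol at M06-2X/def2-TZVP and 14.9 kcal/mol at ωB97M-V/def2-TZVP: it moves by -0.4 kcal/mol. The class's own record, 73 steps computed alike: a median move of -0.7 kcal/mol, eight of ten from -1.6 kcal/mol to -0.3 kcal/mol: this step lies inside that span. Add the class's median to a barrier at M06-2X/def2-TZVP: in eight of ten or more of these steps the sum lay within 0.9 kcal/mol of the barrier at ωB97M-V/def2-TZVP; on a next step of the class allow for as much. This step's own sum, 14.6 kcal/mol, misses its barrier at ωB97M-V/def2-TZVP by 0.3 kcal/mol: within the allowance; taken as it is, the barrier at M06-2X/def2-TZVP misses that at ωB97M-V/def2-TZVP by 0.4 kcal/mol; this step is itself among the 73 steps counted.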